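The forecaster could see the two drawn structures, the list of bonds that change, and the method to be used. It could see no energy, no distance and no bond order. The starting material is `C/[CH:6]=[C:4](\N)C[CH:5](O)[CH:9]=O`, and the product is `C[CH:6]([CH:9]=O)[C:4]1(N)C[CH:5]1O`. Reading one against the other gives the bookkeeping. The formyl carbon C9 sits on the carbinol carbon C5 at the start and on C6 at the end. C5-C9 breaks, C9-C6 forms, and C5-C4 forms, which closes a three-membered ring with the methylene carbon that links C4 and C5. C4 carries the amino group, and C6 carries the methyl group. The double bond drawn between C4 and C6 in the starting material is drawn single in the product. The four reacting atoms C4, C5, C9 and C6 make up a ring of four at the transition state.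

The forecaster reasoned that the nitrogen lone pair would push electron density through C4 toward C6, so that C6 would accept the migrating aldehyde carbon. It thought that the amino group would steady positive character at C4 and that the hydroxyl group would help C5 as its bond to C9 loosened. The forecaster judged the shape demanding all the same, and it argued that a shift through a four-membered bridging arrangement should be costly. It also reasoned that the small ring in the product should add to the cost. The barrier was therefore expected to be high, with the helping groups thought to offset only part of it.

On geometry, the forecaster reasoned that the bond lost and the bond made at C9 are of the same type, so the transition state should be balanced. It expected the breaking bond to be stretched and the forming bond to C6 to be somewhat longer still. From that even picture the forecaster concluded that the saddle point would be central.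

Now the calculation, geometry to begin with. The saddle point shows C5-C4 at 2.13 Å and C9-C6 at 1.59 Å and C5-C9 at 2.05 Å at the transition state. For reference, the migrating carbon starts with a C5-C9 distance of 1.53 Å at the reactant end of the path and ends with a C9-C6 distance of 1.52 Å at the product end of the path. A word on definitions: bond orders are Wiberg bond orders in the IAO basis and charges are IAO charges, at B3LYP-D3(BJ)/def2-SVP. By that measure, C9-C6 has made 87% of its change in bond order at the transition state, and C5-C9 has made 49% of its change in bond order. For the ring closure, C5-C4 has made 21% of its change in bond order. Over the whole set, on average the three forming and breaking bonds stand at 52% of their change in bond order. As for the sequence, along the path C9-C6 changes before C5-C9, and along the path C9-C6 changes before C5-C4. The calculation also finds that the path has a single stage.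

Next the question of height. A convention is needed here: unless something else is named, an energy here is an electronic energy at ωB97M-V/def2-TZVP on geometries from B3LYP-D3(BJ)/def2-SVP in the gas phase, and a barrier is counted from the minimum at the reactant end of the path. The calculation gives a barrier of 53.3 kcal/mol in electronic energy above the minimum at the reactant end of the path at ωB97M-V/def2-TZVP//B3LYP-D3(BJ)/def2-SVP in the gas phase. The product side comes out with a reaction energy of 10.3 kcal/mol in electronic energy between the minima at the two ends of the path at ωB97M-V/def2-TZVP//B3LYP-D3(BJ)/def2-SVP in the gas phase.

That leaves the verdicts, item by item. On the barrier: the blind forecast of 44.0 kcal/mol for the barrier in electronic energy above the minimum at the reactant end of the path at ωB97M-V/def2-TZVP//B3LYP-D3(BJ)/def2-SVP in the gas phase came out 9.3 kcal/mol too low. On the bond to C6: the blind forecast of 2.25 Å for C9-C6 at the transition state came out 0.66 Å too long. On the bond to C5: the forecast of 2.10 Å for C5-C9 came out 0.05 Å too long, which counts as a hit. On the position of the saddle point: the blind forecast that the transition state would be central holds: the saddle point is central.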